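`N/[CH:6]=[CH:1]\[CH2:5][C:9](=[O:2])[C:4](=O)O`

Let us read the reactant off the board as drawn: `N/[CH:6]=[CH:1]\C[C:9](=O)[C:4](=O)O`. An amino group sits on C6, and C6 is double-bonded to C1. A methylene links C1 to the ketone carbon C9, and C9 is bonded directly to the carboxyl carbon C4. We have an amino-substituted double bond at one side of the chain and a keto acid at the other side.

Two channels leave this structure. In both of them C4-C9 breaks and C4-C6 forms, which puts the carboxyl group on the carbon that bears the amino group. What separates them is what becomes of C9. In channel 1 a new bond C9-C1 forms, a three-membered ring with the carbonyl group is closed, and the product is `N[CH:6]([C:4](=O)O)[CH:1]1C[C:9]1=O`; the reacting atoms make a ring of four at the saddle point. In channel 2 C5-C9 breaks as well, C9 and its oxygen are found as carbon monoxide, and the other product is `[CH2:5]=[CH:1][CH:6](N)[C:4](=O)O`; here the reacting atoms make a ring of five.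

What would one say from the structures alone? The forecaster reasoned that channel 1 breaks one bond and makes two, while channel 2 would have to carry two breaking carbon-carbon bonds with one new bond in return. It reasoned that the amino group would push electron density toward C1 and help C1 attack C9. The small ring was expected to cost something, but the forecaster thought that the ring would be only partly formed at the saddle point. For channel 2 it pictured an acyl carbon stripped of its bonding to the chain, with no compensating bond made early. The forecaster expected that channel 1 would have the lower barrier, with a clear gap to channel 2.

Now we need energies, and a convention for them: barriers are counted from the reactant as the data set optimised it on its own; unless something else is named they are given in electronic energy, in the gas phase, at B3LYP-D3/TZVP. The energies are the RGD1 data set's own, at B3LYP-D3/TZVP; the set assigned each saddle point to its reaction with a trained classifier and reports no path followed from any of them at a DFT level; bond orders and charges are ours, at B3LYP-D3(BJ)/def2-SVP on the data set's geometries. On which barrier sits where: the blind forecast that channel 1 would have the lower barrier does not hold: the barrier in electronic energy at B3LYP-D3/TZVP in the gas phase (above the reactant as the data set optimised it on its own) on channel 1, 79.7 kcal/mol, is higher than that on channel 2, 57.2 kcal/mol. The calculation gives the distance between them plainly: the barrier in electronic energy at B3LYP-D3/TZVP in the gas phase (above the reactant as the data set optimised it on its own) of channel 2 lies 22.5 kcal/mol below that of channel 1. With these two numbers on the board, channel 2 is favoured over channel 1, of the channels that the data set holds from this reactant. On the size of the gap: the blind forecast of 12.0 kcal/mol for the gap by which channel 1 would lie below the other, both barriers taken in electronic energy at B3LYP-D3/TZVP in the gas phase (above the reactant as the data set optimised it on its own), came out 34.5 kcal/mol too large.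

Next we look at the two saddle points bond by bond, and for that we note that the bond orders are of Wiberg's kind, in the IAO basis, at B3LYP-D3(BJ)/def2-SVP on the data set's geometries. In channel 1 the calculation gives this for the ring-closing bond and the carboxyl bond: C9-C1 has made 81% of its change in bond order at the transition state of channel 1, and C4-C6 has made 30% of its change in bond order. For the bond that breaks, C4-C9 has made 57% of its change in bond order. Comparing the two new bonds, at the transition state of channel 1, C9-C1 is further along than C4-C6. In channel 2 the calculation gives, for the three bonds in turn: C4-C6 has made 50% of its change in bond order at the transition state of channel 2, C4-C9 has made 45% of its change in bond order, and C5-C9 has made 56% of its change in bond order. As a measure of how evenly the bonds share the change, the synchronicity at the transition state of channel 1, 0.76, is smaller than that at the transition state of channel 2, 0.94.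

The bond common to both channels is the one to the carboxyl carbon. How does its share of change go with the barrier in this pair? In this pair the lower barrier in electronic energy at B3LYP-D3/TZVP in the gas phase goes with the larger share of its change in bond order that C4-C6 has made at the transition state.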